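`COC(=O)[N-:5][N+:8](C)=[CH2:4].COC(=O)[CH:7]=[CH2:9]`

Notes to self, so I can rebuild this one later. Two bonds have to be made, C4-C7 and N5-C9. C4-N8 drops to a single bond, and C7-C9 drops to a single bond as well. The whole reaction as drawn: `COC(=O)[N-:5][N+:8](C)=[CH2:4].COC(=O)[CH:7]=[CH2:9]>>COC(=O)[N:5]1[N:8](C)[CH2:4][C@H:7](C(=O)OC)[CH2:9]1`

As drawn, from left to right, this step is a 1,3-dipolar cycloaddition of an azomethine imine to an alkene.

Reading the left side atom by atom. In `[CH2:4]=[N+:8](C)[N-:5]C(=O)OC`, N5 carries the methoxycarbonyl group and the formal negative charge, N8 carries the methyl group and the formal positive charge, and C4 is the methylene end, tied to N8 by the double bond. So the three-atom unit runs C4, N8, N5, with N8 in the middle. In `[CH2:9]=[CH:7]C(=O)OC`, C7 bears the ester group and C9 is the methylene end. So C4 joins the carbon with the ester group, and N5 joins the terminal carbon.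

On the right, `COC(=O)[C@H:7]1[CH2:4][N:8](C)[N:5](C(=O)OC)[CH2:9]1` has a five-membered ring with both nitrogens side by side: three atoms from one partner, two from the other. In the product as drawn, N5 and N8 carry no formal charge, and C7 is a stereocentre holding hydrogen, the ester group, C4 and C9. The methoxycarbonyl group on N5 and the methyl group on N8 stay where they are.

The transition state in this calculation is the exo one, s-trans at the carbonyl group on C7. The path has a single stage.

Conventions for what comes next: energies are given in electronic energy at B3LYP-D3(BJ)/def2-SVP in the gas phase and a barrier is counted from the complex of the two partners, unless something else is named. Also, charges are IAO charges and bond orders are Wiberg bond orders in the IAO basis.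

Where does the transition state lie? 40% of the stretch of the path in which the bonds change lies before the transition state. And how far have the two forming bonds come there? The two forming bonds have made 28% of their change in bond order at the transition state, on average: by that measure (under 40% early, over 60% late) it is early; where it lies on the way, in per cent of the stretch, is another measure.

How high is the barrier? The calculation gives a 3.7 kcal/mol barrier in electronic energy above the complex of the two partners at B3LYP-D3(BJ)/def2-SVP in the gas phase. Right beside it stands a 6.4 kcal/mol barrier in electronic energy above the complex of the two partners at ωB97M-V/def2-TZVP//B3LYP-D3(BJ)/def2-SVP in the gas phase.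

What about C4-C7 and N5-C9 at the saddle point itself? At 40% of the stretch of the path in which the bonds change, the electronic energy at B3LYP-D3(BJ)/def2-SVP in the gas phase is 3.7 kcal/mol above the complex of the two partners, with C4-C7 at 2.43 Å (bond order 0.25), N5-C9 at 2.12 Å (0.35).

And how do C4-C7 and N5-C9 stand on the other side of it? At 75% of that stretch the energy is -9.8 kcal/mol, with C4-C7 at 1.99 Å (bond order 0.67), N5-C9 at 1.75 Å (0.76).

At 75% of that stretch the path is not yet at its end: the energy there lies 30.1 kcal/mol above the minimum at the product end of the path. The step as a whole comes to a reaction energy of -39.9 kcal/mol in electronic energy between the minima at the two ends of the path at B3LYP-D3(BJ)/def2-SVP in the gas phase.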